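A: The lactam ring, the nitrile-bearing ring and the chlorophenyl group stay the same on both sides of the step. `N#C[C@@H]1CCCN1C(=O)[C@@H]1C[C@@H:1]([CH2:6][C:7]([N:4]2[CH2:3]C=C(c3ccc(cc3)Cl)C[CH2:2]2)=[O:5])C(N1)=O`

B: No bond forms or breaks: this is a turn about the carbon-nitrogen bond in a tertiary amide. The axis is C7-N4: C7 carries O5 and the methylene C6, which leads to the lactam ring at C1, and N4 sits in the unsaturated ring between C2 and C3.

A: The origin of energies and geometries is a neural network potential, OrbMol v2. A forecast came first, from the drawing alone.

B: The forecaster saw an ordinary tertiary amide and reasoned that turning about C7-N4 broke the overlap of the nitrogen lone pair with the carbonyl, so the cost was the usual loss of resonance. The forecaster mistakenly took that cost to be somewhat larger in the gas phase, where nothing polar stabilised the ground state, though that lack in fact makes it smaller. Strain between the acyl methylene and the ring methylenes, released on twisting, and the mildly withdrawing allylic C3 each seemed to trim the barrier a little. The forecaster then judged that the planar forms differed only in which ring methylene, C3 or C2, lay beside O5, and that the less hindered allylic C3, with its slightly more acidic hydrogens, sat marginally better there, leaving the end state slightly higher. A folded contact between the lactam hydrogen and O5 looked able to survive in both forms, keeping the difference small, though assuming such a contact was probably a mistake, as the lactam N-H points away from the arm that carries O5. At the saddle point the forecaster pictured the nitrogen pyramidalising and the bond losing its partial double character and stretching.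

A: What did the calculation find for the barrier?

B: Gas-phase electronic energy is meant, measured from the starting minimum, unless said otherwise. It gave a 17.2 kcal/mol barrier in electronic energy and a barrier of 17.4 kcal/mol in free energy at 298 K, low modes after Grimme. The path started from a single starting conformer. For the barrier in electronic energy the guess stood at 16.0 kcal/mol, 1.2 kcal/mol too low.

A: And the end of the step?

B: The second minimum sits 5.0 kcal/mol below the first in electronic energy. The free energy of the step at 298 K comes to -3.3 kcal/mol. That leaves a return barrier of 22.2 kcal/mol in electronic energy. For the end minus the start in electronic energy the forecast came to 0.3 kcal/mol, 5.3 kcal/mol too high.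

A: Which atoms sit beside O5 along the way?

B: The side of O5 is held by C3 in the starting form and by C2 in the final form. At the top of the barrier C3 and C2 straddle the carbonyl plane and lean toward O5. The torsion angle O5-C7-N4-C3 is about 0° in the starting form, 61° at the top of the barrier and about 160° in the final form. The torsion O5-C7-N4-C2 reads -65° at the top of the barrier, against about 180° in the starting form and about 5° in the final form.

A: And the bonds at the axis?

B: C7-N4 is 1.36 Å in the starting form, 1.44 Å at the top of the barrier and 1.37 Å in the final form. For the axis at the saddle point the guess, 1.44 Å, equals what was computed. The total of the bond angles around N4 goes from 360° in the starting form to about 335° at the top of the barrier and to 355° in the final form. In the starting form C7-O5 is 1.23 Å, at the top of the barrier 1.21 Å, in the final form 1.22 Å. C7-C6 is 1.51 Å at all three points.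

A: Does the arm through C6 hold still?

B: The group joined through C6-C7 turns as well. The torsion angle C1-C6-C7-O5 reads -5° at the top of the barrier, against about 95° in the starting form and about -60° in the final form.

A: The potential was fitted to ωB97M-V in def2-TZVPD.

B: This step has a companion route. Only one of the two paths over the top was followed.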